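`CC(=O)[N-:3]/[N+:7](C)=[N:5]/C.C/[CH:2]=[CH:9]/OC(F)(F)F`

The bonds to be made or changed are N5-C9, N3-C2, N5-N7 and C9-C2, in the reaction `CC(=O)[N-:3]/[N+:7](C)=[N:5]/C.C/[CH:2]=[CH:9]/OC(F)(F)F>>CC(=O)[N:3]1[N:7](C)[N:5](C)[C@@H:9](OC(F)(F)F)[C@@H:2]1C`. As drawn, from left to right, this step is a 1,3-dipolar cycloaddition of an azimine to an alkene.

What does the azimine bring to the step? It is an open chain of three nitrogens, N3, N7 and N5. N3 is the end that carries the acetyl group and the formal negative charge, and a single bond joins it to N7. The central N7 carries a methyl group and the formal positive charge. N5, the other end, carries a methyl group and is double-bonded to N7.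

What does the alkene bring? Its double bond joins C2 and C9, and each of these carbons has one hydrogen. C2 carries a methyl group. C9 carries the trifluoromethoxy group, attached through its oxygen. As drawn, the methyl group and the oxygen stand trans across the double bond.

Which atom meets which? The labels pair the two ends of the nitrogen chain with the two alkene carbons: N5 with C9, and N3 with C2. N5-C9 forms and N3-C2 forms, so two bonds form. In the same step N5-N7 drops to a single bond, and C9-C2 drops to a single bond. The transition state of this step is endo. Endo and exo go by the alkene's methyl group here, and not by its ether group.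

What is new in the product? A five-membered ring of three nitrogens and two carbons has closed, and the formal charges are gone. C9 now bears N5 beside its oxygen, and C2 bears N3 beside its methyl group.

Counted from the separated molecules: electronic energies, gas phase, geometries from B3LYP-D3(BJ)/def2-SVP throughout. This step's barrier is 8.7 kcal/mol at B3LYP-D3(BJ)/def2-SVP and 15.9 kcal/mol at B3LYP-D3(BJ)/def2-TZVP: it moves by +7.2 kcal/mol. For that change the class's median is +6.4 kcal/mol over 154 steps computed alike; eight of ten lie between +4.5 kcal/mol and +7.8 kcal/mol; this step lies inside that span. In eight of ten or more of these steps the class's median, added to the barrier at B3LYP-D3(BJ)/def2-SVP, gave the barrier at B3LYP-D3(BJ)/def2-TZVP to within 1.9 kcal/mol: on a next step of the class computed alike allow for that much. For this step too the sum came within the allowance: 15.1 kcal/mol, 0.8 kcal/mol from its barrier at B3LYP-D3(BJ)/def2-TZVP.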